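Both paths start from one molecule, `CO[C:4](=O)[C@:9]1(C)[CH:2]=[CH:5][CH:7]=[C:3]1C(F)F`. It is a five-membered carbon ring with two double bonds in it. C9 has four carbon neighbours: C2 and C3 in the ring, a methyl group, and the ester group, attached through its carbonyl carbon C4. C3 carries the difluoromethyl group, and C2, C5 and C7 each carry one hydrogen.

The two paths share a good deal. In each, C4-C9 breaks and the ester group moves to a ring neighbour of C9. In each, C5-C7 rises to a double bond. The ester group travels whole, with its carbonyl oxygen and its methoxy group staying on C4. The methyl group stays on C9, and the difluoromethyl group stays on C3.

The fork lies in the two ring neighbours of C9, which are unlike: C3 bears the difluoromethyl group and C2 bears a hydrogen. The shift onto the substituted carbon is drawn as `CO[C:4](=O)[C@:9]1(C)[CH:2]=[CH:5][CH:7]=[C:3]1C(F)F>>CO[C:4](=O)[C@:3]1(C(F)F)[C:9](C)=[CH:2][CH:5]=[CH:7]1`. Here C4-C3 forms, C9-C2 rises to a double bond, and C3-C7 and C5-C2 drop to single bonds. Its product, `CO[C:4](=O)[C@@:3]1(C(F)F)[CH:7]=[CH:5][CH:2]=[C:9]1C`, holds the ester group and the difluoromethyl group on the same ring carbon, C3. The shift away from the group is drawn as `CO[C:4](=O)[C@:9]1(C)[CH:2]=[CH:5][CH:7]=[C:3]1C(F)F>>CO[C:4](=O)[C@H:2]1[C:9](C)=[C:3](C(F)F)[CH:7]=[CH:5]1`. Here C4-C2 forms, C9-C3 rises to a double bond, and C2-C5 and C7-C3 drop to single bonds. Its product, `CO[C:4](=O)[C@@H:2]1[CH:5]=[CH:7][C:3](C(F)F)=[C:9]1C`, has the ester group beside a hydrogen on C2, and a ring double bond joins the carbon with the methyl group to the carbon with the difluoromethyl group.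

Three things are open. What do the two saddle points look like? How high is each barrier from the shared starting molecule? How do the two products stand in energy against that molecule?

Charges are IAO charges and bond orders are Wiberg bond orders in the IAO basis, at B3LYP-D3(BJ)/def2-SVP. The distances to watch at each saddle point are the one that C4 is leaving and the one that C4 is reaching for. Start with the ester group moving onto the carbon that bears the difluoromethyl group. The computed structure has C4-C3 at 1.85 Å and C4-C9 at 1.86 Å at the transition state of the shift onto the substituted carbon path. Turn now to the ester group moving onto the carbon that bears the hydrogen. Here the optimised structure has C4-C2 at 1.90 Å and C4-C9 at 1.92 Å at the transition state of the shift away from the group path.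

Now the climb from the starting molecule. What follows is electronic energy at ωB97M-V/def2-TZVP on geometries from B3LYP-D3(BJ)/def2-SVP in the gas phase wherever nothing else is named, with each barrier counted from the reactant at its lowest located minimum. How high are the two barriers? The barrier in electronic energy above the reactant at its lowest located minimum at ωB97M-V/def2-TZVP//B3LYP-D3(BJ)/def2-SVP in the gas phase on the shift away from the group path, 30.7 kcal/mol, and that on the shift onto the substituted carbon path, 31.4 kcal/mol, are about the same. As a gap, the barrier in electronic energy above the reactant at its lowest located minimum at ωB97M-V/def2-TZVP//B3LYP-D3(BJ)/def2-SVP in the gas phase of the shift onto the substituted carbon path and that of the shift away from the group path lie 0.7 kcal/mol apart, which counts as about the same. The shift away from the group path and the shift onto the substituted carbon path lie too close to name a winner. And the two products against the starting molecule? The reaction energy in electronic energy between the separate, relaxed molecules of the two sides at ωB97M-V/def2-TZVP//B3LYP-D3(BJ)/def2-SVP in the gas phase on the shift away from the group path, 0.4 kcal/mol, and that on the shift onto the substituted carbon path, -0.6 kcal/mol, are about the same.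

What sets the two saddle points apart? The bond that both paths break is the natural place to compare them. C4-C9 at the transition state of the shift onto the substituted carbon path, 1.86 Å, is shorter than that bond at the transition state of the shift away from the group path, 1.92 Å. Where does the saddle point stand along each path? The transition state is central in both paths. How do the two bonds at C4 stand against each other on each path? C4-C9 and C4-C3 are about equally far along at the transition state of the shift onto the substituted carbon path. For the other path, C4-C2 at the transition state of the shift away from the group path, 1.90 Å, and C4-C9, 1.92 Å, are about the same.

Charges come next. The two paths are about the same in the charge on C4 and the charge on C9, all at the transition state. What of the ring carbon that receives C4? The calculation places C3 with a charge of -0.04 e at the transition state of the shift onto the substituted carbon path, and C2 with a charge of -0.14 e at the transition state of the shift away from the group path.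

Last, a second reading of the two barriers: the barrier in electronic energy above the reactant at its lowest located minimum at B3LYP-D3(BJ)/def2-SVP in the gas phase on the shift away from the group path, 29.6 kcal/mol, and that on the shift onto the substituted carbon path, 29.5 kcal/mol, are about the same.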